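In `CC[C:8]#[N+:7][O-:1].C[C:2](Br)=[CH2:4]>>CC[C:8]1=[N:7][O:1][CH2:4][C@@:2]1(C)Br` I have two bonds to make: C8-C2 and O1-C4. Nothing on the drawing breaks. I read the left side now. C8 carries the ethyl group and is drawn triple to N7. N7 bears the positive charge and O1 bears the negative one. In the second molecule, C2 carries a methyl group and a bromine, and C4 is the methylene end of the double bond. Now the right side. C2-C4 drops to a single bond. C8-N7 is drawn double there. N7 and O1 carry no formal charge. C2 is bonded to C8, C4, the bromine and the methyl group. O1 is bonded to C4. That settles the atoms.

The step drawn here, read from left to right, is a 1,3-dipolar cycloaddition of a nitrile oxide to an alkene.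

I move to the saddle point. There the reacting atoms C8, N7, O1, C4 and C2 form a ring of five atoms. The saddle point and the minima on both sides were optimised at B3LYP-D3(BJ)/def2-SVP. Every other level I use is a single point on those geometries.

Two questions are open. How high is the barrier? How far does that number differ from one level to the next? I also want the reaction energy each time. I take the geometry's own level to begin with.

The level is B3LYP-D3(BJ)/def2-SVP in the gas phase, the energies are given in electronic energy and a barrier is counted from the separated molecules, unless something else is named. The calculation finds a 12.2 kcal/mol barrier above the separated molecules, in electronic energy at B3LYP-D3(BJ)/def2-SVP in the gas phase. For the whole step, it has a reaction energy of -42.9 kcal/mol between the separate, relaxed molecules of the two sides, in electronic energy at B3LYP-D3(BJ)/def2-SVP in the gas phase. I keep that barrier as my reference and go through the other names one at a time.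

I start with B3LYP/6-31G(d). This single point gives a 19.2 kcal/mol barrier above the separated molecules, in electronic energy at B3LYP/6-31G(d)//B3LYP-D3(BJ)/def2-SVP in the gas phase. The two sides of the step stand at a reaction energy of -38.6 kcal/mol between the separate, relaxed molecules of the two sides, in electronic energy at B3LYP/6-31G(d)//B3LYP-D3(BJ)/def2-SVP in the gas phase. What is the shift? Set against B3LYP-D3(BJ)/def2-SVP, B3LYP/6-31G(d)//B3LYP-D3(BJ)/def2-SVP raises the barrier, counted from the separated molecules, by 7.0 kcal/mol; both barriers are in electronic energy in the gas phase.

I commit to the next name, PBE0-D3(BJ)/def2-TZVP. Here the saddle point comes out with a 15.0 kcal/mol barrier above the separated molecules, in electronic energy at PBE0-D3(BJ)/def2-TZVP//B3LYP-D3(BJ)/def2-SVP in the gas phase. On the same geometries I get a reaction energy of -45.7 kcal/mol between the separate, relaxed molecules of the two sides, in electronic energy at PBE0-D3(BJ)/def2-TZVP//B3LYP-D3(BJ)/def2-SVP in the gas phase. Again I ask for the shift. Set against B3LYP-D3(BJ)/def2-SVP, PBE0-D3(BJ)/def2-TZVP//B3LYP-D3(BJ)/def2-SVP raises the barrier, counted from the separated molecules, by 2.8 kcal/mol; both barriers are in electronic energy in the gas phase.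

One name remains, ωB97M-V/def2-TZVP. The computed value for the saddle point is a 16.8 kcal/mol barrier above the separated molecules, in electronic energy at ωB97M-V/def2-TZVP//B3LYP-D3(BJ)/def2-SVP in the gas phase. The step as a whole has a reaction energy of -47.9 kcal/mol between the separate, relaxed molecules of the two sides, in electronic energy at ωB97M-V/def2-TZVP//B3LYP-D3(BJ)/def2-SVP in the gas phase. I close with this last shift. Set against B3LYP-D3(BJ)/def2-SVP, ωB97M-V/def2-TZVP//B3LYP-D3(BJ)/def2-SVP raises the barrier, counted from the separated molecules, by 4.6 kcal/mol; both barriers are in electronic energy in the gas phase.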